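Student: Can you walk me through how these two molecules join into one ring?

Tutor: Gladly, and we start with the drawing, atom by atom. The reaction is `COC(=O)[N-:1][N+:9](C)=[CH2:3].Clc1cccc([C:4]#[CH:5])c1>>COC(=O)[N:1]1[N:9](C)[CH2:3][C:4](c2cccc(Cl)c2)=[CH:5]1`. Take the molecule with the two nitrogens. N1 carries a negative formal charge and the methyl ester group, joined through its carbonyl carbon. Its neighbour N9 carries a positive formal charge, a methyl group and a double bond to C3, a methylene end with two hydrogens. Now take the alkyne. C5 is the terminal carbon and carries one hydrogen, while C4 carries a benzene ring with a chlorine in the meta position. As drawn, from left to right, this step is a 1,3-dipolar cycloaddition of an azomethine imine to an alkyne.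

Set the two sides of the drawing against each other, atom by atom. Two bonds form: C3-C4 and N1-C5. C3-N9 drops to a single bond, and C4-C5 drops to a double bond. N1 and N9 are joined on both sides, so the two new bonds close the ring. The drawn product holds a ring of five atoms, two nitrogens and three carbons. On the product side neither nitrogen carries a formal charge, and the ester group, the methyl group and the chlorinated benzene ring all stay on the atoms that held them.

Two conventions come in here, and then we can walk the path. Here the level is B3LYP-D3(BJ)/def2-SVP in the gas phase, energies are told in electronic energy and a barrier is measured from the complex of the two partners, save where something else is named. Also, by bond order is meant the Wiberg bond order in the IAO basis.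

Where on the path does the transition state lie? The transition state comes at 36% of the stretch of the path in which the bonds change. How high does that saddle point stand? The calculation gives a barrier of 8.8 kcal/mol at B3LYP-D3(BJ)/def2-SVP in the gas phase, in electronic energy, above the complex of the two partners. Right beside it stands a barrier of 11.8 kcal/mol at ωB97M-V/def2-TZVP//B3LYP-D3(BJ)/def2-SVP in the gas phase, in electronic energy, above the complex of the two partners.

Next look at the atom pairs C3-C4 and N1-C5. The point at 50% of the stretch of the path in which the bonds change has an electronic energy at B3LYP-D3(BJ)/def2-SVP in the gas phase of 5.9 kcal/mol above the complex of the two partners, with 2.18 Å for C3-C4 (bond order 0.43), 1.96 Å for N1-C5 (0.51). Do these two bonds change together or one after the other? Along the path N1-C5 and C3-C4 change together.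

Stay with C3-C4 and N1-C5 for one more point of the path. The point at 96% of the stretch of the path in which the bonds change has an electronic energy at B3LYP-D3(BJ)/def2-SVP in the gas phase of 42.5 kcal/mol below the complex of the two partners, with 1.56 Å for C3-C4 (bond order 0.95), 1.48 Å for N1-C5 (1.03). From the point at 96% of that stretch the energy has 19.9 kcal/mol yet to fall to the minimum at the product end of the path. The calculation gives a -62.4 kcal/mol reaction energy at B3LYP-D3(BJ)/def2-SVP in the gas phase, in electronic energy, between the minima at the two ends of the path.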